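I start with what is drawn. The first molecule is `N#C[C:9]#[N+:1][O-:6]`. Its carbon C9 carries a cyano group and is joined to N1, which bears a positive formal charge, and N1 is joined to O6, which bears a negative one. The second molecule is `[CH2:8]=[C:4](NC(C)=O)C(=O)OC`. Its carbon C4 carries a methyl ester group and an acetamido group. Its other alkene carbon, C8, is a plain methylene end. The product is `COC(=O)[C@@]1(NC(C)=O)CON=C1C#N`, a ring of five atoms as drawn.

Now the bonds. C9-C4 forms. O6-C8 forms. C9-N1 drops to a double bond, and C4-C8 drops to a single bond. The reacting atoms C9, N1, O6, C8 and C4 form a ring of five atoms at the transition state, and there the ester carbonyl group is s-trans to the reacting C4-C8 double bond.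

How high is the climb? The forecaster reasoned that the cyano group would make the three-atom partner very reactive. It thought the amide nitrogen would push density toward C8, while it thought the ester would pull at C4. The forecaster expected a cost for building a fully substituted carbon at C4. It expected the barrier to lie somewhat above that of a simple alkene. For the reaction energy, the forecaster reasoned that trading pi bonds for two sigma bonds should release much energy. It expected the lost conjugation of the alkene with its two groups to take some of that back, and it expected the cyano group next to the new double bond to return a part.

I need a convention before any energy: the level is ωB97M-V/def2-TZVP//B3LYP-D3(BJ)/def2-SVP in the gas phase and the energies are given in electronic energy, unless something else is named; a barrier is counted from the separated molecules. With that fixed, the saddle point stands at a barrier of 15.2 kcal/mol in electronic energy above the separated molecules at ωB97M-V/def2-TZVP//B3LYP-D3(BJ)/def2-SVP in the gas phase. On the height, the blind forecast of 12.0 kcal/mol for the barrier in electronic energy above the separated molecules at ωB97M-V/def2-TZVP//B3LYP-D3(BJ)/def2-SVP in the gas phase was 3.2 kcal/mol too low.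

Across the whole step I find a reaction energy in electronic energy between the separate, relaxed molecules of the two sides at ωB97M-V/def2-TZVP//B3LYP-D3(BJ)/def2-SVP in the gas phase that comes to -44.8 kcal/mol. The blind forecast of -44.0 kcal/mol for the reaction energy in electronic energy between the separate, relaxed molecules of the two sides at ωB97M-V/def2-TZVP//B3LYP-D3(BJ)/def2-SVP in the gas phase was 0.8 kcal/mol too high, which counts as a hit.

Now I walk through the kinds of energy. Zero-point energy comes next: going from electronic energy to electronic energy with zero-point energy at B3LYP-D3(BJ)/def2-SVP in the gas phase moves the barrier, counted from the separated molecules, by 0.2 kcal/mol, which counts as about the same. Then enthalpy. The enthalpy of activation is the difference in heat content between the saddle point and the starting molecules, thermal terms included. Here going from electronic energy to enthalpy at B3LYP-D3(BJ)/def2-SVP in the gas phase moves the barrier, counted from the separated molecules, by 0.5 kcal/mol, which counts as about the same.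

Free energy is the next stop, and going from electronic energy to free energy (harmonic, 1 atm) at B3LYP-D3(BJ)/def2-SVP in the gas phase raises the barrier, counted from the separated molecules, by 10.8 kcal/mol. That puts the saddle point at a barrier of 26.0 kcal/mol in free energy (harmonic, 1 atm) above the separated molecules at ωB97M-V/def2-TZVP//B3LYP-D3(BJ)/def2-SVP in the gas phase. I change how the low modes are handled and get a barrier of 27.0 kcal/mol in free energy (low modes after Grimme, 1 atm) above the separated molecules at ωB97M-V/def2-TZVP//B3LYP-D3(BJ)/def2-SVP in the gas phase. I go back to the harmonic treatment and change the standard state, which leaves me with a barrier of 24.1 kcal/mol in free energy (harmonic, 1 M) above the separated molecules at ωB97M-V/def2-TZVP//B3LYP-D3(BJ)/def2-SVP in the gas phase.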